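On the left of `C[C:11]1=[CH:2][C@H:8]2[C:7](=O)[O:4][C@@H:1]1[C:9](C)=[C:3]2C=O>>C[c:11]1[cH:2][cH:8][c:3](C=O)[c:9](C)[cH:1]1.O=[C:7]=[O:4]`, the bridgehead C1 carries O4 and stands between C11 and C9, each with a methyl group. The other bridgehead, C8, carries the carbonyl carbon C7 and stands between C2, which bears a hydrogen, and C3, which bears the formyl group. O4 and C7 are joined to each other, so these two atoms bridge C1 and C8.

Which bonds have to change? C8-C7 and C1-O4 break. O4-C7 rises to a double bond in the carbon dioxide that leaves. The six carbons C1, C2, C3, C8, C9 and C11 remain as a benzene ring that carries the two methyl groups and the formyl group. The step drawn here, read from left to right, is a retro-Diels-Alder loss of carbon dioxide from the bicyclic adduct of a 2-pyrone and an alkyne.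

What should the structures promise? One would expect a strongly downhill step, since carbon dioxide should leave as a very stable linear molecule and the ring should become a benzene ring. The forecaster pictured the two breaking bonds lengthening in one concerted six-electron array. It thought that the carbonyl carbon on the breaking bond would help, and that the growing benzene ring would make itself felt partway along. The formyl group on C3 should lower the barrier slightly.

How high is the saddle point? Energies are given in electronic energy at ωB97M-V/def2-TZVP//B3LYP-D3(BJ)/def2-SVP in the gas phase, unless something else is named, and a barrier is counted from the minimum at the reactant end of the path. For this step the calculation arrives at a barrier in electronic energy above the minimum at the reactant end of the path at ωB97M-V/def2-TZVP//B3LYP-D3(BJ)/def2-SVP in the gas phase that comes to 22.0 kcal/mol. The blind forecast of 27.0 kcal/mol for the barrier in electronic energy above the minimum at the reactant end of the path at ωB97M-V/def2-TZVP//B3LYP-D3(BJ)/def2-SVP in the gas phase lies 5.0 kcal/mol over the calculated value.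

What happens to that height when the bare electronic energy is dressed with further terms? Zero-point energy comes first, with a barrier in electronic energy with zero-point energy above the minimum at the reactant end of the path at ωB97M-V/def2-TZVP//B3LYP-D3(BJ)/def2-SVP in the gas phase that comes to 20.2 kcal/mol. Enthalpy brings a barrier in enthalpy above the minimum at the reactant end of the path at ωB97M-V/def2-TZVP//B3LYP-D3(BJ)/def2-SVP in the gas phase that comes to 20.4 kcal/mol. The harmonic treatment of free energy yields a barrier in free energy (harmonic, 1 atm) above the minimum at the reactant end of the path at ωB97M-V/def2-TZVP//B3LYP-D3(BJ)/def2-SVP in the gas phase that comes to 19.8 kcal/mol. Handling the low modes after Grimme leads to a barrier in free energy (low modes after Grimme, 1 atm) above the minimum at the reactant end of the path at ωB97M-V/def2-TZVP//B3LYP-D3(BJ)/def2-SVP in the gas phase that comes to 19.9 kcal/mol.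

One choice remains open for a free energy. The standard state of a free energy for a dissolved species is the reference concentration at which each species is counted. On the molar footing, the harmonic treatment yields a barrier in free energy (harmonic, 1 M) above the minimum at the reactant end of the path at ωB97M-V/def2-TZVP//B3LYP-D3(BJ)/def2-SVP in the gas phase that comes to 19.8 kcal/mol. The low modes after Grimme then give a barrier in free energy (low modes after Grimme, 1 M) above the minimum at the reactant end of the path at ωB97M-V/def2-TZVP//B3LYP-D3(BJ)/def2-SVP in the gas phase that comes to 19.9 kcal/mol.

Where does the step lead? The path closes with a reaction energy of -45.3 kcal/mol in electronic energy between the minima at the two ends of the path at ωB97M-V/def2-TZVP//B3LYP-D3(BJ)/def2-SVP in the gas phase. Beside it stands a reaction energy of -49.7 kcal/mol in electronic energy between the minima at the two ends of the path at B3LYP-D3(BJ)/def2-SVP in the gas phase. The blind forecast of -55.0 kcal/mol for the reaction energy in electronic energy between the minima at the two ends of the path at ωB97M-V/def2-TZVP//B3LYP-D3(BJ)/def2-SVP in the gas phase lies 9.7 kcal/mol under the calculated value.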